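How high is the barrier of this one step? I write the reaction down: `[C@@H](Cc1ccccc1)(S)C(=O)N[C@@H]1C(=O)N2[CH:7]CCN2CCC1.[CH:9](=[CH2:5])C#N>>c1cc(C[C@H](S)C(N[C@@H]2C(=O)N3[C@@H:7](CCN3CCC2)[CH2:5][CH:9]C#N)=O)ccc1`

In kind, the step is an addition of a carbon radical to an alkene that bears an acceptor group.

I read the bonds. C7-C5 forms. Nothing breaks. C5-C9 falls to a single bond. That gives me two bonds to watch.

Now the groups. The substrate holds a ring of five atoms fused to a ring of seven atoms, and the two rings share a nitrogen-nitrogen bond. C7 is the radical carbon. It bears one hydrogen and is bonded to a methylene group and to the ring nitrogen that carries the ring carbonyl group. The amide side chain, with its thiol and benzyl groups, stands on the seven-membered ring and holds no reacting atom. On the other partner, C5 is a bare methylene end. C9 bears the cyano group. In the product, C9 is the radical carbon.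

I turn to the transition state. How long is C7-C5 there? And C5-C9? The computed structure shows a C7-C5 length of 2.27 Å at the transition state, with C5-C9 measuring 1.36 Å in the transition state. I hold C5-C9 against the two outer structures: the reactant shows C5-C9 at 1.33 Å at the path's start, and the product shows C5-C9 of length 1.49 Å at the end of the path. For the new bond, the product shows a C7-C5 length of 1.54 Å in the path's last minimum.

Now the height. For the energies, barriers count from the partners' complex, in gas-phase electronic energy. OrbMol v2 (a neural network potential) yielded both energies and geometries. This step has a 5.0 kcal/mol barrier. Where does it finish? The computation returns a -22.5 kcal/mol reaction energy, between the minima at either end. One arrangement and conformer of the partners was followed, and a lower one may exist. The potential approximates ωB97M-V in def2-TZVPD.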